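What happens when this diazo compound meets this alkyne, and how high is the barrier between them?

Good question, and we can start with nothing but the drawing. Here is the step, with labels on the reacting atoms: `COc1ccc([CH:2]=[N+:8]=[N-:7])cc1.FC(F)[C:9]#[CH:6]>>COc1ccc([C@H:2]2[N:8]=[N:7][C:9](C(F)F)=[CH:6]2)cc1`. Take the left-hand molecule first. C2 carries one hydrogen and a benzene ring, and that ring has a methoxy group on the position opposite C2. Next to C2 stands N8, and beyond it N7, the end of the chain. N8 is drawn with a plus sign and N7 with a minus sign. Now the partner. C6 is the terminal carbon of the triple bond and carries one hydrogen, while C9 carries the difluoromethyl group.

The step drawn here, read from left to right, is a 1,3-dipolar cycloaddition of a diazo compound to an alkyne.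

Now compare the two sides of the drawing. Two bonds form: C2-C6 joins the carbon bearing the benzene ring to the terminal alkyne carbon, and N7-C9 joins the end nitrogen to the carbon bearing the difluoromethyl group. The product holds a five-membered ring, with C2, N8, N7, C9 and C6 in turn around it. In that ring C2-N8 drops to a single bond. C6-C9 is drawn as a triple bond on the left and as a double bond on the right. The methoxy group and the difluoromethyl group keep their own bonds in the drawing.

To follow the path we need two conventions. Unless something else is named, an energy here is an electronic energy at B3LYP-D3(BJ)/def2-SVP in the gas phase and a barrier is counted from the complex of the two partners. Charges are IAO charges and bond orders are Wiberg bond orders in the IAO basis.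

Now walk along the path from the reactant end. The two pairs of atoms to watch are C2 with C6 and N7 with C9. What do C2-C6 and N7-C9 look like at a point on the way up? The point at 25% of the stretch of the path in which the bonds change has an electronic energy at B3LYP-D3(BJ)/def2-SVP in the gas phase of 14.8 kcal/mol above the complex of the two partners, with 2.31 Å for C2-C6 (bond order 0.21), 2.41 Å for N7-C9 (0.16).

Where does the transition state lie? The transition state is reached at 32% of the stretch of the path in which the bonds change. Judged by how far the bond changes have come at the transition state, 26% on average (under 40% early, over 60% late), the transition state is early; the per cent of the stretch says where it lies on the way, which is another measure.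

How high does the path stand there? The calculation finds a 15.4 kcal/mol barrier at B3LYP-D3(BJ)/def2-SVP in the gas phase, in electronic energy, above the complex of the two partners. Beside it stands a 16.6 kcal/mol barrier at ωB97M-V/def2-TZVP//B3LYP-D3(BJ)/def2-SVP in the gas phase, in electronic energy, above the complex of the two partners.

Now go past the top. What are the lengths and bond orders of C2-C6 and N7-C9 at a point on the way down? The point at 50% of the stretch of the path in which the bonds change has an electronic energy at B3LYP-D3(BJ)/def2-SVP in the gas phase of 9.6 kcal/mol above the complex of the two partners, with 1.98 Å for C2-C6 (bond order 0.60), 2.15 Å for N7-C9 (0.46).

The path goes on beyond the point at 50% of that stretch: the energy there is still 56.2 kcal/mol above the minimum at the product end of the path. The calculation gives a reaction energy of -46.6 kcal/mol at B3LYP-D3(BJ)/def2-SVP in the gas phase, in electronic energy, between the minima at the two ends of the path.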